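`C(CO[CH3:8])N[CH:5]=[O:7]>>C1CO[CH2:8][C@H:5]([OH:7])N1`

As drawn, the open chain carries a methoxy group at one end and a formamide group at the other, and the product is a six-membered ring with an oxygen, a nitrogen and a hydroxyl group. Two bonds form, C8-C5 and O7-H8. One bond breaks, C8-H8. The carbonyl bond C5-O7 drops to a single bond.

The Wiberg bond orders (IAO basis, at B3LYP-D3(BJ)/def2-SVP) of the bonds that change, each at the reactant end of the path, at the transition state and at the product end: C8-C5 0.00, 0.27, 0.95; O7-H8 0.00, 0.42, 0.87; C8-H8 0.95, 0.29, 0.00; C5-O7 1.74, 1.14, 0.96.

C8-H8 is a bond of the methyl group on the ether oxygen, and C8-C5 joins that carbon to the formyl carbon. In the calculation, among the bonds that form or break the one furthest along at the transition state is C8-H8, which breaks, at 70% of its change in bond order; the one least far along is C8-C5, which forms, at 29%.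

The transition state has a single imaginary frequency of 2187i cm-1; of the stretching of the three forming and breaking bonds in that mode C8-H8 makes up the largest share, 57%.

Again reactant end, transition state, product end of the path: the named atoms' IAO charges, at B3LYP-D3(BJ)/def2-SVP, in e: C8 -0.16, -0.37, -0.07; H8 0.11, 0.32, 0.33; O7 -0.47, -0.59, -0.53; C5 0.30, 0.33, 0.18.

C8 is the methyl carbon of the methoxy group, bonded to the ether oxygen in both drawings. The computed charges show that C8 is more negative at the transition state than at either end of the path: by 0.21 e than at the reactant end, by 0.30 e than at the product end.

H8 is the hydrogen that starts on this methyl carbon and stands on the carbonyl oxygen O7 in the hydroxyl group of the product. By the same charges, on the way to the transition state H8 has become more positive by 0.21 e: the largest such shift among the named atoms.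

The Wiberg orders of an atom's own changing bonds, summed at the reactant end of the path, then at the transition state, then at the product end: C8 (C8-C5 and C8-H8): 0.95, 0.56, 0.95, with its lowest value at the transition state; H8 (O7-H8 and C8-H8): 0.95, 0.71, 0.87, with its lowest value at the transition state.

Lowest at the transition state, by 0.10 or more against both ends, in 95, neither lowest nor highest by that much in 5, highest in 0: that is how the sum of the orders of an atom's changing bonds stands in every 100 named atoms, in the steps computed for this set as this one was, that have two or more such bonds and are more negative at the transition state than at either end of the path; C8 is among the 95 with the lowest sum at the transition state.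

The four reacting atoms C8, H8, O7 and C5 form the ring of the transition state, and for this step the calculation finds an 84.8 kcal/mol barrier in electronic energy above the minimum at the reactant end of the path at ωB97M-V/def2-TZVP//B3LYP-D3(BJ)/def2-SVP in the gas phase.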